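`c1coc([B:7](c2ccco2)[CH2:4][C:1]#[N:8])c1`

Boron B7 carries two furyl rings and the methylene carbon C4. C4 is bonded to C1, the carbon of the cyano group, and N8 is the nitrogen at the end of that group. The step as drawn is `c1coc([B:7](c2ccco2)[CH2:4][C:1]#[N:8])c1>>c1coc([B:7](c2ccco2)[N:8]=[C:1]=[CH2:4])c1`. Across the arrow, B7-N8 forms and B7-C4 breaks. C4-C1 rises to a double bond, and C1-N8 drops to a double bond. As drawn, from left to right, this step is a 1,3 shift of boron from carbon to nitrogen in alpha-boryl nitriles.

From the structures one would expect the empty p orbital of boron to accept the lone pair of N8. The forecaster reasoned that nitrogen would capture boron as the bond to C4 ruptured. The forecaster expected this path to be cheaper than a shift of carbon or hydrogen. The forecaster thought the cyano group would need to bend considerably. The forecaster reasoned that oxygen donation from the furyl rings would weaken the Lewis acidity of boron and raise the barrier. For the energy of the whole step, the forecaster reasoned that the new boron-nitrogen bond would be stronger than the boron-carbon bond lost. It expected a cost from turning the nitrile into the ketenimine. The forecaster concluded that the product would lie below the reactant.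

The question now is how high the saddle point lies. The setting, unless another is named: electronic energy, ωB97M-V/def2-TZVP//B3LYP-D3(BJ)/def2-SVP, the gas phase, with a barrier measured from the reactant at its lowest located minimum. Here the calculation arrives at a 36.0 kcal/mol barrier at ωB97M-V/def2-TZVP//B3LYP-D3(BJ)/def2-SVP in the gas phase, in electronic energy, above the reactant at its lowest located minimum. The blind forecast of 26.0 kcal/mol for the barrier in electronic energy above the reactant at its lowest located minimum at ωB97M-V/def2-TZVP//B3LYP-D3(BJ)/def2-SVP in the gas phase turned out 10.0 kcal/mol too low.

That figure is one of several correct values for the same saddle point. The first correction yields a 34.5 kcal/mol barrier at ωB97M-V/def2-TZVP//B3LYP-D3(BJ)/def2-SVP in the gas phase, in electronic energy with zero-point energy, above the reactant at its lowest located minimum. The next kind of energy brings a 34.2 kcal/mol barrier at ωB97M-V/def2-TZVP//B3LYP-D3(BJ)/def2-SVP in the gas phase, in enthalpy, above the reactant at its lowest located minimum.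

The free energy of activation is the difference in free energy between the saddle point and the reactant minimum, the quantity that a rate expression takes up. For this step the calculation places it at a 35.4 kcal/mol barrier at ωB97M-V/def2-TZVP//B3LYP-D3(BJ)/def2-SVP in the gas phase, in free energy (harmonic, 1 atm), above the reactant at its lowest located minimum. A change of standard state gives a 35.4 kcal/mol barrier at ωB97M-V/def2-TZVP//B3LYP-D3(BJ)/def2-SVP in the gas phase, in free energy (harmonic, 1 M), above the reactant at its lowest located minimum. The low modes then enter, with a 35.2 kcal/mol barrier at ωB97M-V/def2-TZVP//B3LYP-D3(BJ)/def2-SVP in the gas phase, in free energy (low modes after Grimme, 1 atm), above the reactant at its lowest located minimum. The matching change of standard state gives a 35.2 kcal/mol barrier at ωB97M-V/def2-TZVP//B3LYP-D3(BJ)/def2-SVP in the gas phase, in free energy (low modes after Grimme, 1 M), above the reactant at its lowest located minimum.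

The level used for the geometries offers the same comparison. At B3LYP-D3(BJ)/def2-SVP in the gas phase, electronic energy with zero-point energy in place of electronic energy lowers the barrier, counted from the reactant at its lowest located minimum, by 1.5 kcal/mol. At B3LYP-D3(BJ)/def2-SVP in the gas phase, enthalpy in place of electronic energy lowers the barrier, counted from the reactant at its lowest located minimum, by 1.8 kcal/mol. At B3LYP-D3(BJ)/def2-SVP in the gas phase, free energy (harmonic, 1 atm) in place of electronic energy moves the barrier, counted from the reactant at its lowest located minimum, by 0.6 kcal/mol: the two values count as about the same.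

The structures can also stay fixed while the method varies. With the saddle point and the minima on both sides kept as optimised at B3LYP-D3(BJ)/def2-SVP, the barrier in electronic energy above the reactant at its lowest located minimum in the gas phase comes to 38.8 kcal/mol at B3LYP-D3(BJ)/def2-SVP, 40.2 kcal/mol at B3LYP/6-31G(d), 34.1 kcal/mol at M06-2X/6-31G(d), 35.5 kcal/mol at PBE0-D3(BJ)/def2-TZVP and 36.0 kcal/mol at ωB97M-V/def2-TZVP. Each of these can be set against the geometry's own level. In electronic energy in the gas phase, the change from B3LYP-D3(BJ)/def2-SVP to B3LYP/6-31G(d)//B3LYP-D3(BJ)/def2-SVP raises the barrier, counted from the reactant at its lowest located minimum, by 1.4 kcal/mol. In electronic energy in the gas phase, the change from B3LYP-D3(BJ)/def2-SVP to M06-2X/6-31G(d)//B3LYP-D3(BJ)/def2-SVP lowers the barrier, counted from the reactant at its lowest located minimum, by 4.7 kcal/mol. In electronic energy in the gas phase, the change from B3LYP-D3(BJ)/def2-SVP to PBE0-D3(BJ)/def2-TZVP//B3LYP-D3(BJ)/def2-SVP lowers the barrier, counted from the reactant at its lowest located minimum, by 3.3 kcal/mol.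

There remains the place where the step leads. The step ends on a 6.0 kcal/mol reaction energy at ωB97M-V/def2-TZVP//B3LYP-D3(BJ)/def2-SVP in the gas phase, in electronic energy, between the minima at the two ends of the path. It also carries a 6.0 kcal/mol reaction energy at ωB97M-V/def2-TZVP//B3LYP-D3(BJ)/def2-SVP in the gas phase, in electronic energy, between the reactant and the product, each at its lowest located minimum. It further shows a -0.4 kcal/mol reaction energy at B3LYP-D3(BJ)/def2-SVP in the gas phase, in electronic energy, between the minima at the two ends of the path. The blind forecast of -4.0 kcal/mol for the reaction energy in electronic energy between the reactant and the product, each at its lowest located minimum at ωB97M-V/def2-TZVP//B3LYP-D3(BJ)/def2-SVP in the gas phase turned out 10.0 kcal/mol too low.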